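State which bonds change in the step `COC(=O)[CH2:4][C:6](C)(C)[O:1][C:7](SC)=[S:3]>>COC(=O)[CH:4]=[C:6](C)C.CS[C:7](=[O:1])[SH:3]`, how they change along the path, and how high the barrier is.

As drawn, C4 carries the ester group and H4. C6, next to it, carries two methyl groups and O1. O1 is joined to C7, which also bears the thiocarbonyl sulfur S3 and a methylthio group. H4-S3 forms, while H4-C4 and C6-O1 break. C4-C6 rises to a double bond, O1-C7 rises to a double bond and C7-S3 drops to a single bond. At the transition state the reacting atoms form a ring of six atoms.

The step drawn here, read from left to right, is a Chugaev elimination.

The forecaster reasoned that S3 would reach back to pick up H4 in a single cyclic transition state. It expected no intermediate, so the path should run in one stage. The forecaster reasoned that the two methyl groups would let C6 bear partial positive charge. That should lower the cost of stretching C6-O1, and the forecaster expected that bond to change before H4-S3. The forecaster argued that the ester group would make H4 unusually acidic and would conjugate with the new double bond. Both effects should push the barrier down. The step should be roughly thermoneutral to mildly exothermic, so the transition state should sit near the middle of the path.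

For the path itself, the level is B3LYP-D3(BJ)/def2-SVP in the gas phase, the energies are given in electronic energy and a barrier is counted from the minimum at the reactant end of the path, unless something else is named. By bond order is meant the Wiberg bond order in the IAO basis, by charge the IAO charge.

How many stages does the path have? The blind forecast that the path would run in one stage holds: the path runs in one stage.

Around H4 and O1, at 50% of the stretch of the path in which the bonds change, the electronic energy at B3LYP-D3(BJ)/def2-SVP in the gas phase is 26.3 kcal/mol above the minimum at the reactant end of the path, with H4-S3 at 1.94 Å (bond order 0.20), H4-C4 at 1.16 Å (0.69), C6-O1 at 2.00 Å (0.41).

Where does the transition state lie? The transition state is reached at 64% of the stretch of the path in which the bonds change. The blind forecast that the transition state would be central holds: the three forming and breaking bonds have made 49% of their change in bond order at the transition state, on average: by that measure (under 40% early, over 60% late) it is central; where it lies on the way, in per cent of the stretch, is another measure.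

How high is the barrier? The climb comes to a barrier of 34.0 kcal/mol in electronic energy above the minimum at the reactant end of the path at ωB97M-V/def2-TZVP//B3LYP-D3(BJ)/def2-SVP in the gas phase. Beside it stands a barrier of 27.6 kcal/mol in electronic energy above the minimum at the reactant end of the path at B3LYP-D3(BJ)/def2-SVP in the gas phase. The blind forecast of 31.0 kcal/mol for the barrier in electronic energy above the minimum at the reactant end of the path at B3LYP-D3(BJ)/def2-SVP in the gas phase turned out 3.4 kcal/mol too high.

Do the bonds change together or one after the other? Along the path H4-C4 and H4-S3 change together. As for the pair C6-O1 and H4-S3, the blind forecast that C6-O1 would change before H4-S3 along the path has the numbers leaning its way: they put C6-O1 ahead, though not by enough on every measure for a firm call.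

For H4-S3 and C6-O1, at 97% of the stretch of the path in which the bonds change, the electronic energy at B3LYP-D3(BJ)/def2-SVP in the gas phase is 15.5 kcal/mol above the minimum at the reactant end of the path, with H4-S3 at 1.37 Å (bond order 0.88), H4-C4 at 1.90 Å (0.07), C6-O1 at 2.35 Å (0.05). At 97% of that stretch the path is not yet at its end: the energy there lies 11.2 kcal/mol above the minimum at the product end of the path. The step has a 4.3 kcal/mol reaction energy in electronic energy between the minima at the two ends of the path at B3LYP-D3(BJ)/def2-SVP in the gas phase. At this level and between these minima, the step is endothermic, further uphill than the forecaster's guess of roughly thermoneutral to mildly exothermic.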